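Student: How does this sulfenic acid add to this alkyne, and how high is the barrier on the way?

Tutor: Let us begin with the structures, at the reactant end of the path, with every bond as drawn. The reaction is `Fc1ccccc1[C:2]#[CH:5].C[S:4][OH:1]>>C[S@:4](/[CH:5]=[CH:2]/c1ccccc1F)=[O:1]`. The step drawn here, read from left to right, is a syn addition of a sulfenic acid to an alkyne over five centres, giving the vinyl sulfoxide.

Take the left side one molecule at a time. In `[CH:5]#[C:2]c1ccccc1F` a benzene ring carries a fluorine and, on the neighbouring ring carbon, the alkyne: C2 is the alkyne carbon joined to the ring, and C5 is the terminal carbon with its own hydrogen. In `C[S:4][OH:1]` a methyl group sits on the sulfur S4, S4 is joined to the oxygen O1, and O1 carries the hydrogen H1.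

Now read across the arrow. H1 ends up on C2, and S4 ends up on C5, while O1 stays on S4. Two bonds form, C2-H1 and C5-S4, and one breaks, O1-H1. Between C2 and C5 the drawing shows a triple bond on the left and a double bond on the right, and between S4 and O1 a single bond on the left and a double bond on the right. The three bonds that form or break are the ones to follow along the path.

We need two conventions for the walk. What follows is electronic energy at B3LYP-D3(BJ)/def2-SVP in the gas phase, with each barrier counted from the complex of the two partners, wherever nothing else is named. By bond order is meant the Wiberg bond order in the IAO basis.

Start the walk with H1 and S4, the two atoms that find new partners. The point at 26% of the stretch of the path in which the bonds change has an electronic energy at B3LYP-D3(BJ)/def2-SVP in the gas phase of 12.9 kcal/mol above the complex of the two partners, with 1.85 Å for C2-H1 (bond order 0.10), 2.58 Å for C5-S4 (0.18), 1.00 Å for O1-H1 (0.76).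

Where does the transition state lie? The transition state lies at 49% of the stretch of the path in which the bonds change. And how far have the three bonds come at that place? At the transition state the three forming and breaking bonds stand, on average, at 38% of their change in bond order; under 40% counts as early and over 60% as late, so it is early; the per cent of the stretch measures something else, the place on the way. How high is it? The climb comes out as a barrier of 17.0 kcal/mol at B3LYP-D3(BJ)/def2-SVP in the gas phase, in electronic energy, above the complex of the two partners. Right beside it stands a barrier of 20.2 kcal/mol at ωB97M-V/def2-TZVP//B3LYP-D3(BJ)/def2-SVP in the gas phase, in electronic energy, above the complex of the two partners.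

Look once more at C2-H1, C5-S4 and O1-H1. The point at 50% of the stretch of the path in which the bonds change has an electronic energy at B3LYP-D3(BJ)/def2-SVP in the gas phase of 16.9 kcal/mol above the complex of the two partners, with 1.48 Å for C2-H1 (bond order 0.34), 2.29 Å for C5-S4 (0.46), 1.15 Å for O1-H1 (0.53). At 50% of that stretch the path is not yet at its end: the energy there lies 35.4 kcal/mol above the minimum at the product end of the path. The step carries a -18.5 kcal/mol reaction energy at B3LYP-D3(BJ)/def2-SVP in the gas phase, in electronic energy, between the minima at the two ends of the path.

Do the bonds change together or one after the other? Along the path O1-H1 and C2-H1 change together. Bond by bond, C2-H1 reaches half of its change at 53% of the stretch of the path in which the bonds change, O1-H1 reaches half of its change at 53% of that stretch, and C5-S4 reaches half of its change at 50% of that stretch. Along the path the bonds change in one stage.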